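How high is the barrier of this step, and is there just one number for it?

Let us begin with the step as drawn: `C[C:4]1=[N+:8]([O-:6])CCC1.C/[CH:9]=[CH:5]/[N+](=O)[O-]>>C[C@@:4]12CCC[N:8]1[O:6][C@@H:5]([N+](=O)[O-])[C@@H:9]2C`. In the left-hand molecule, C4 carries a methyl group and belongs to a five-membered ring. C4 is double-bonded to N8, and N8 carries O6, with a positive formal charge on N8 and a negative one on O6. In the alkene, C9 carries a methyl group and C5 carries the nitro group. Two bonds form, C4-C9 and O6-C5. C4-N8 drops to a single bond, and so does C9-C5.

As drawn, from left to right, this step is a 1,3-dipolar cycloaddition of a nitrone to an alkene.

The transition state is the exo one, and its reacting atoms form a ring of five.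

Before any calculation, a forecaster looked at these structures. The forecaster reasoned that the nitro group would pull density out of the double bond and make C9 the electrophilic site. It mistook C4 for the nucleophilic end, which in a nitrone is the oxygen. On that basis, the forecaster judged the orbital match of the partners to be good, so the barrier should be low. It expected some cost at the new carbon-carbon bond, because C4 would become a quaternary center next to the methyl group on C9. The forecaster reasoned that two sigma bonds would replace two pi bonds. It expected the quaternary carbon and its substituted neighbor to trim that gain.

To turn this into numbers, one convention is needed: unless something else is named, an energy here is an electronic energy at ωB97M-V/def2-TZVP on geometries from B3LYP-D3(BJ)/def2-SVP in the gas phase and a barrier is counted from the separated molecules. The calculation finds a barrier of 13.4 kcal/mol in electronic energy above the separated molecules at ωB97M-V/def2-TZVP//B3LYP-D3(BJ)/def2-SVP in the gas phase. The blind forecast of 11.5 kcal/mol for the barrier in electronic energy above the separated molecules at ωB97M-V/def2-TZVP//B3LYP-D3(BJ)/def2-SVP in the gas phase proved 1.9 kcal/mol too low, which counts as a hit.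

Now to your second question. The two partners also form a complex at the reactant end of the path, and that minimum is a second zero. Starting there, the step needs a barrier of 19.3 kcal/mol in electronic energy above the complex of the two partners at ωB97M-V/def2-TZVP//B3LYP-D3(BJ)/def2-SVP in the gas phase.

The geometry's own level offers the same comparison. Counted from the complex of the two partners the barrier in electronic energy at B3LYP-D3(BJ)/def2-SVP in the gas phase is 8.8 kcal/mol higher than counted from the separated molecules. Keep basis-set superposition in mind: with a double-zeta basis, partners that sit close use each other's basis functions, so the complex and the saddle point both come out a few kcal/mol too low relative to the separated molecules.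

Next, hold the structures still and change only the method. One set of structures, the saddle point and the minima on both sides as optimised at B3LYP-D3(BJ)/def2-SVP, gives a barrier in electronic energy above the separated molecules in the gas phase of 7.5 kcal/mol at B3LYP-D3(BJ)/def2-SVP, 14.6 kcal/mol at M06-2X/def2-TZVP, 6.0 kcal/mol at PBE0-D3(BJ)/def2-SVP, 12.6 kcal/mol at ωB97X-D/6-311+G(d,p) and 13.4 kcal/mol at ωB97M-V/def2-TZVP. Three shifts can be read against the geometry's own level. To begin with, from B3LYP-D3(BJ)/def2-SVP to M06-2X/def2-TZVP//B3LYP-D3(BJ)/def2-SVP the barrier, counted from the separated molecules, rises by 7.1 kcal/mol; both barriers are in electronic energy in the gas phase. Next, from B3LYP-D3(BJ)/def2-SVP to ωB97X-D/6-311+G(d,p)//B3LYP-D3(BJ)/def2-SVP the barrier, counted from the separated molecules, rises by 5.1 kcal/mol; both barriers are in electronic energy in the gas phase. Finally, from B3LYP-D3(BJ)/def2-SVP to PBE0-D3(BJ)/def2-SVP//B3LYP-D3(BJ)/def2-SVP the barrier, counted from the separated molecules, falls by 1.5 kcal/mol; both barriers are in electronic energy in the gas phase.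

That leaves the place where the step leads. The two sides show a reaction energy that comes to -31.3 kcal/mol in electronic energy between the separate, relaxed molecules of the two sides at ωB97M-V/def2-TZVP//B3LYP-D3(BJ)/def2-SVP in the gas phase. The blind forecast of -24.0 kcal/mol for the reaction energy in electronic energy between the separate, relaxed molecules of the two sides at ωB97M-V/def2-TZVP//B3LYP-D3(BJ)/def2-SVP in the gas phase proved 7.3 kcal/mol too high. The path shows a reaction energy that comes to -22.0 kcal/mol in electronic energy between the minima at the two ends of the path at ωB97M-V/def2-TZVP//B3LYP-D3(BJ)/def2-SVP in the gas phase. The geometry's own level gives a reaction energy that comes to -13.8 kcal/mol in electronic energy between the minima at the two ends of the path at B3LYP-D3(BJ)/def2-SVP in the gas phase.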